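Take the structures first and ask what sits at each end of the chain: `Clc1ccc([C:7](=[CH2:8])/[CH:10]=[CH:9]\[CH:6]=[CH:4]/[CH3:3])cc1>>Clc1ccc(/[C:7]([CH3:8])=[CH:10]/[CH:9]=[CH:6]\[CH:4]=[CH2:3])cc1`. The step drawn here, read from left to right, is a [1,7]-sigmatropic hydrogen shift.

Look at the end that gives up the hydrogen. C3 is a methyl carbon, bonded to C4 and carrying three hydrogens, of which H3 is the one that moves. C4 and C6 each carry one hydrogen, and a double bond joins them. At the other end sits C8, a terminal methylene carbon, double-bonded to C7. What does C7 bear? A chlorophenyl group, with the chlorine opposite the point of attachment on the six-membered ring, and C10 as its third neighbour. In the middle lies the double bond C9-C10, with C9 bonded to C6 and C10 bonded to C7, and each of these two carbons carries one hydrogen. Count along the chain and you have seven carbons, C3, C4, C6, C9, C10, C7 and C8, with three double bonds alternating with single ones. C4-C6 and C9-C10 are both drawn cis.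

Which bonds change? H3-C3 breaks and H3-C8 forms: the hydrogen passes from one end of the chain to the other. C7-C8 drops to a single bond, C9-C10 drops to a single bond, and C4-C6 drops to a single bond. C3-C4 rises to a double bond, C6-C9 rises to a double bond, and C10-C7 rises to a double bond. What is new in the product? C8 is now a methyl carbon on C7, C3 is a terminal methylene carbon, and C7, still bearing its chlorophenyl group, is double-bonded to C10.

Gas phase, electronic energies, barriers from the reactant at its lowest located minimum; the geometries come from B3LYP-D3(BJ)/def2-SVP. At M06-2X/def2-TZVP this step's barrier is 23.5 kcal/mol, at ωB97M-V/def2-TZVP 25.5 kcal/mol: a move by +2.0 kcal/mol. Eight of ten of the 151 steps of its class computed alike show a move between +1.0 kcal/mol and +1.9 kcal/mol, with a median of +1.4 kcal/mol: this step lies over the upper end of that span. A next step of this class computed alike: its barrier at M06-2X/def2-TZVP plus the class's median, give or take 0.5 kcal/mol, is what to expect at ωB97M-V/def2-TZVP: it held in eight of ten or more of these steps. This step's own sum, 24.9 kcal/mol, misses its barrier at ωB97M-V/def2-TZVP by 0.6 kcal/mol: more than the allowance.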